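The methoxy member is `C[CH2:5][OH:4].COC(C)(C)[CH:6]=[O:1]>>C[CH:5]=[O:4].COC(C)(C)[CH2:6][OH:1]`, and the cyanomethyl member is `C[CH2:5][OH:4].CC(C)(CC#N)[CH:6]=[O:1]>>C[CH:5]=[O:4].CC(C)(CC#N)[CH2:6][OH:1]`.

Each of the two reactions drawn here, read from left to right, is an uncatalysed transfer of two hydrogens from an alcohol to a carbonyl group.

The alcohol is the same in both: ethanol, whose carbon C5 carries the oxygen O4, with H4 on O4 and H5 on C5. The reacting end of the second molecule is the same too: an aldehyde group, with C6 double-bonded to O1. C6 is attached to a carbon that has no hydrogen on it and carries two methyl groups.

The bonds H5-C5 and O4-H4 break, and the bonds H5-C6 and H4-O1 form. C5-O4 rises to a double bond, and C6-O1 drops to a single bond.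

One group differs. In the methoxy member, the carbon next to C6 bears a methoxy group, joined through its oxygen. In the cyanomethyl member, that carbon bears a cyanomethyl group, a methylene carbon joined to a cyano group. Neither group stands on an atom that gains or loses a bond; each is attached next to C6.

Ethanol becomes acetaldehyde in both members. The aldehyde becomes a primary alcohol, whose neighbouring carbon still bears the two methyl groups and, according to the member, the methoxy group or the cyanomethyl group.

The numbers compared are electronic energies at B3LYP-D3(BJ)/def2-SVP; no structure is optimised anew in the solvent model: the geometries are the gas-phase ones; for either member a barrier is the height above the separated molecules; two barriers that lie 1.0 kcal/mol or less apart count as too close to call. In the gas phase the barrier is 16.6 kcal/mol for the methoxy member and 17.3 kcal/mol for the cyanomethyl member, a gap of 0.7 kcal/mol: too close to call. The methoxy member's barrier stands at 18.9 kcal/mol and the cyanomethyl member's at 20.2 kcal/mol in a conductor-like polarizable continuum model of acetonitrile; the methoxy member's is the lower by 1.3 kcal/mol. Going from the gas phase to the conductor-like model of acetonitrile, the barrier of the methoxy member moves by +2.3 kcal/mol, that of the cyanomethyl member by +2.9 kcal/mol; the gap between the two, counted as the cyanomethyl member's barrier less the methoxy member's, changes from +0.7 kcal/mol to +1.3 kcal/mol, by 0.6 kcal/mol. With 250 pairs of 226 reactions of this class counted, 2.4 kcal/mol is the median size of a barrier's move and 0.4 kcal/mol that of a gap's; eight of ten gaps move by 0.9 kcal/mol or less; 136 of the pairs have a gap that is called in the gas phase: in the conductor-like model of acetonitrile the order is kept in 111 of these, turned round in none and too close to call in 25; this pair is one of those counted. Where a further pair of the class comes in, the gap in the conductor-like model of acetonitrile is estimated as the gap in the gas phase, plus or minus 0.9 kcal/mol in eight cases of ten; the barriers themselves move at least twice as far: 2.4 kcal/mol in the median against 0.4 kcal/mol; what is counted is what the change of medium does to a pair's gap, not the error of the continuum model. With 0.6 kcal/mol, the move of this pair's gap lies within the allowance of 0.9 kcal/mol; the order of the two is too close to call in the gas phase and called in the conductor-like model of acetonitrile, with the methoxy member the lower.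

How often such an estimate holds was counted on some computed cases of the class; for further cases it may hold less often.

B3LYP-D3(BJ)/def2-SVP puts the gas-phase barriers too low: on the same geometries ωB97M-V/def2-TZVP gives 25.7 kcal/mol for the methoxy member and 26.2 kcal/mol for the cyanomethyl member.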